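The question: which bonds change in the step `CC(=O)OCc1cc[c:3]([O:5][C:8](C)=[S:2])cc1>>CC(=O)OCc1cc[c:3]([S:2][C:8](C)=[O:5])cc1`, what does its transition state look like, and how high is its barrier?

As drawn, C3 is a carbon of a six-membered ring and bears O5. O5 is bonded to C8, and C8 carries a methyl group and a double bond to S2. The two ring carbons next to C3 bear only hydrogen, and across the ring from C3 stands a methylene group that carries the ester group. As drawn, from left to right, this step is a 1,3 shift of an aryl group from oxygen to sulfur in O-aryl thiono compounds.

The bond C3-S2 forms and the bond C3-O5 breaks. The drawn product also has O5 doubly bonded to C8 and S2 singly bonded to C8: O5-C8 rises to a double bond, and C8-S2 drops to a single bond. O5 stays on C8 throughout, and S2 has to reach C3 from its place on C8. Four questions are open. What do the two bonds at C3 look like at the saddle point? Which of them has come further? Does the change take one stage or more? What becomes of the charge on the two atoms that exchange C3?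

The structures at the two ends of the path have C3-O5 at 1.39 Å at the reactant end of the path and C3-S2 at 1.78 Å at the product end of the path. The optimised saddle point has lengths of 2.29 Å for C3-S2 and 1.87 Å for C3-O5 at the transition state. Bond orders are Wiberg bond orders in the IAO basis and charges are IAO charges, at B3LYP-D3(BJ)/def2-SVP. The saddle point carries a bond order of 0.54 for C3-S2 at the transition state and a bond order of 0.43 for C3-O5. The two bonds at C8 stand in between their drawn orders, with a bond order of 1.49 for O5-C8 and a bond order of 1.38 for C8-S2.

Measured as progress, C3-S2 stands at 52% of its change in bond order, and C3-O5 stands at 55% of its change in bond order. At the transition state, C3-O5 and C3-S2 are about equally far along. The pair shows a synchronicity of 0.98 at the transition state. As for the position on the path, the saddle point is central. As for the number of stages, the path has a single stage.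

Now the charges on the two atoms. The starting structure has O5 with a charge of -0.28 e at the reactant end of the path and S2 with a charge of -0.14 e. The saddle point has O5 with a charge of -0.35 e at the transition state and S2 with a charge of -0.04 e.

How high is the climb to this point, and where does the step end? The setting, unless another is named: free energy (harmonic, 1 M), ωB97M-V/def2-TZVP//B3LYP-D3(BJ)/def2-SVP, the gas phase, with a barrier measured from the minimum at the reactant end of the path. The calculation gives a 42.1 kcal/mol barrier above the minimum at the reactant end of the path, in free energy (harmonic, 1 M) at ωB97M-V/def2-TZVP//B3LYP-D3(BJ)/def2-SVP in the gas phase. The step closes with a reaction energy that comes to -12.7 kcal/mol between the minima at the two ends of the path, in free energy (harmonic, 1 M) at ωB97M-V/def2-TZVP//B3LYP-D3(BJ)/def2-SVP in the gas phase.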